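How far does the barrier of this step depend on the kind of calculation behind it, and what do I allow for on a next step of the same sort?

Look at the groups on the reacting atoms in `C/[CH:1]=[N:7]/[CH:5]=[C:6](\C)N>>C[CH:1]1[N:7]=[CH:5][C:6]1(C)N`: a methyl group sits on C1, and a methyl group and an amino group sit on C6. This step is classed by the bonds that change in it: a carbon-carbon bond forms, a carbon-nitrogen single bond becomes a double bond, a carbon-carbon double bond becomes a single bond and a carbon-nitrogen double bond becomes a single bond; the other members are steps that start from one molecule, taken from a public data set and computed anew, that share this pattern. The sorting looks at the changing bonds and at which of them share an atom, at nothing beyond in the molecule; the members hold up to 10 non-hydrogen atoms.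

The reactant is an open chain. C1 also bears one hydrogen, and a double bond joins it to N7. A single bond joins N7 to C5, which bears one hydrogen and is joined to C6 by a double bond. C6 bears no hydrogen. C1 and C6 stand at the two ends of this stretch of four atoms, with N7 and C5 between them. The step joins those two ends: C6-C1 forms. In the same step C6-C5 drops to a single bond, C5-N7 rises to a double bond and C1-N7 drops to a single bond. The product is a four-membered ring closed by C6-C1, with its one double bond between C5 and N7. C1 now bears its methyl group, one hydrogen, N7 and C6, and C6 bears its methyl group, its amino group, C5 and C1.

The geometries come from B3LYP-D3(BJ)/def2-SVP; the barriers, electronic energies in the gas phase, count from the minimum at the reactant end of the path. Between B3LYP-D3(BJ)/def2-SVP and ωB97M-V/def2-TZVP this step's barrier moves by -0.9 kcal/mol: from 37.0 kcal/mol to 36.1 kcal/mol. Of its class 289 steps are computed alike: for them that move has a median of -0.8 kcal/mol, and eight of ten lie between -3.4 kcal/mol and +0.7 kcal/mol: this step lies inside that span. Here the allowance outweighs the class's median move, -0.8 kcal/mol; the barrier at ωB97M-V/def2-TZVP of a next step computed alike is estimated by its barrier at B3LYP-D3(BJ)/def2-SVP with the class's median added, give or take 2.6 kcal/mol: it held in eight of ten or more of these steps. With nothing added this step's barriers at B3LYP-D3(BJ)/def2-SVP and at ωB97M-V/def2-TZVP lie 0.9 kcal/mol apart; adding the median gives 36.2 kcal/mol and leaves 0.1 kcal/mol: within the allowance. This step belongs to the 289 steps counted.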